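`CC(=O)N[CH2:6][CH2:3][N+:4](C)(C)[O-:5]`

Start with the bonds: H6-O5 has to be made, H6-C6 and C3-N4 have to be broken, and you can find each of the heavy-atom labels in the reaction as drawn, `CC(=O)N[CH2:6][CH2:3][N+:4](C)(C)[O-:5]>>CC(=O)N[CH:6]=[CH2:3].C[N:4](C)[OH:5]`.

As drawn, from left to right, this step is a Cope elimination.

What is the starting molecule? It is an amine oxide on a two-carbon chain. N4 carries two methyl groups, C3 and O5, with a formal positive charge on N4 and a formal negative charge on O5. C3 is a methylene carbon between N4 and C6. And what stands on C6? You find the nitrogen of an acetamide group and two hydrogens, one of them H6. In the drawn change, H6 passes from C6 to O5, and C6-C3 rises to a double bond. What comes out? You get two neutral molecules. One is a vinyl amide, with the amide nitrogen on C6 and with C3 as its methylene end. The other is dimethylhydroxylamine.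

Barriers are heights above the reactant at its lowest located minimum; the structures are the gas-phase ones throughout, and a solvent model is laid on them in single-point calculations; one level serves throughout, B3LYP-D3(BJ)/def2-SVP, and the energies are electronic. In the gas phase this step's barrier is 25.1 kcal/mol; in a conductor-like polarizable continuum model of toluene it is 27.1 kcal/mol, and the shift is +2.0 kcal/mol. With 73 steps of this class counted, eight of ten shifts lie from +1.4 kcal/mol to +3.0 kcal/mol, around a median of +2.4 kcal/mol; this step, itself counted, lies within that span. As for a further step of this class, add 2.4 kcal/mol to the value in the gas phase, and the result estimates that step's barrier in the conductor-like model of toluene; the margin that goes with the estimate is 1.0 kcal/mol (so far does the span reach from its median); the margin is on the shift alone, not on how true the continuum model is. This step's barrier by the rule is 25.1 kcal/mol plus 2.4 kcal/mol, which is 27.5 kcal/mol; computed in the conductor-like model of toluene, the barrier is 27.1 kcal/mol, so that 0.4 kcal/mol lies between the two, inside the margin; with nothing added the gap would be 2.0 kcal/mol. On the same geometries the more reliable ωB97M-V/def2-TZVP gives this step a gas-phase barrier of 32.9 kcal/mol.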